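Two bonds have to be made on this board, and we write the step out in full before we touch it: `CC[C:3]([CH:7]=[CH2:1])=[CH2:6].C=CC(=O)[CH:2]=[CH2:4]>>C=CC(=O)[C@H:2]1[CH2:6][C:3](CC)=[CH:7][CH2:1][CH2:4]1`. C1-C4 forms, and C6-C2 forms. Nothing breaks outright. C7-C3 rises to a double bond, C1-C7 drops to a single bond, C3-C6 drops to a single bond, and C4-C2 drops to a single bond. Following the labels round, we read a ring of six carbon atoms in the product: C2, C6, C3, C7, C1, C4. As drawn, from left to right, this step is a Diels-Alder reaction. The transition state on our board is exo, and s-cis at the carbonyl group on C2.

How high is this saddle point? We can quote several numbers for one and the same structure. Which kind of energy do we mean, and from which starting point do we count? Unless something else is named, barriers are counted from the separated molecules and given in electronic energy, in the gas phase, at ωB97M-V/def2-TZVP//B3LYP-D3(BJ)/def2-SVP. On that convention the calculation gives a 15.6 kcal/mol barrier in electronic energy above the separated molecules at ωB97M-V/def2-TZVP//B3LYP-D3(BJ)/def2-SVP in the gas phase.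

Now we walk through the kinds of energy, one at a time. With zero-point energy in the count, we write down a 17.3 kcal/mol barrier in electronic energy with zero-point energy above the separated molecules at ωB97M-V/def2-TZVP//B3LYP-D3(BJ)/def2-SVP in the gas phase. The next entry on the board is a 16.6 kcal/mol barrier in enthalpy above the separated molecules at ωB97M-V/def2-TZVP//B3LYP-D3(BJ)/def2-SVP in the gas phase. The free energy of activation is the difference in Gibbs free energy between the transition state and its starting point, the quantity that enters a rate constant. The harmonic treatment puts on the board a 29.5 kcal/mol barrier in free energy (harmonic, 1 atm) above the separated molecules at ωB97M-V/def2-TZVP//B3LYP-D3(BJ)/def2-SVP in the gas phase. Handling the low modes after Grimme brings us to a 30.5 kcal/mol barrier in free energy (low modes after Grimme, 1 atm) above the separated molecules at ωB97M-V/def2-TZVP//B3LYP-D3(BJ)/def2-SVP in the gas phase. Then we change the standard state, and the harmonic entry becomes a 27.6 kcal/mol barrier in free energy (harmonic, 1 M) above the separated molecules at ωB97M-V/def2-TZVP//B3LYP-D3(BJ)/def2-SVP in the gas phase. The entry with the low modes after Grimme becomes a 28.6 kcal/mol barrier in free energy (low modes after Grimme, 1 M) above the separated molecules at ωB97M-V/def2-TZVP//B3LYP-D3(BJ)/def2-SVP in the gas phase.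

Every one of these entries starts from the separated molecules. Yet the two partners meet in a complex at the reactant end of the path, and that minimum is a starting point of its own. What does the barrier look like from there? From the complex, we write down an 18.1 kcal/mol barrier in electronic energy above the complex of the two partners at ωB97M-V/def2-TZVP//B3LYP-D3(BJ)/def2-SVP in the gas phase. Keeping that zero, we note a 21.4 kcal/mol barrier in free energy (harmonic, 1 atm) above the complex of the two partners at ωB97M-V/def2-TZVP//B3LYP-D3(BJ)/def2-SVP in the gas phase. With the low modes after Grimme, we note a 20.8 kcal/mol barrier in free energy (low modes after Grimme, 1 atm) above the complex of the two partners at ωB97M-V/def2-TZVP//B3LYP-D3(BJ)/def2-SVP in the gas phase.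

How far apart do the two zeros lie? Counted from the complex of the two partners the barrier in electronic energy at B3LYP-D3(BJ)/def2-SVP in the gas phase is 4.1 kcal/mol higher than counted from the separated molecules. One caution: in a basis of this size each partner borrows the other's basis functions once the two are close, which lowers the complex and the transition state by a few kcal/mol against the separated molecules (basis-set superposition).

Now we turn to where the step leads. The step shows a -37.8 kcal/mol reaction energy in electronic energy between the minima at the two ends of the path at B3LYP-D3(BJ)/def2-SVP in the gas phase. The path has a -40.2 kcal/mol reaction energy in electronic energy between the minima at the two ends of the path at ωB97M-V/def2-TZVP//B3LYP-D3(BJ)/def2-SVP in the gas phase.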